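`C/[N:6]=[N+:8](\C)[N-:9]C(=O)C(F)(F)F.CC[C:7]#[C:2]C>>CC[C:7]1=[C:2](C)[N:9](C(=O)C(F)(F)F)[N:8](C)[N:6]1C`

`CC(=O)[N-:9]/[N+:8](C)=[N:6]/C.CC[C:7]#[C:2]C>>CC[C:7]1=[C:2](C)[N:9](C(C)=O)[N:8](C)[N:6]1C`

The two reactions drawn here belong to one class: read from left to right, each is a 1,3-dipolar cycloaddition of an azimine to an alkyne.

The single change between the two structures lies in the group on N9: the trifluoroacetyl member carries a trifluoroacetyl group there, the acetyl member an acetyl group. Each group is joined to N9 through its carbonyl carbon. The carbon next to that carbonyl bears three fluorine atoms in the trifluoroacetyl member and three hydrogen atoms in the acetyl member. N9 is itself a reacting atom, and it gains a bond in the cycloaddition, with the varied group directly attached to it.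

The azimine in each member is a chain of three nitrogen atoms. N6 carries a methyl group and is double-bonded to N8; N8 carries another methyl group and a formal positive charge; N9 carries the formal negative charge. The alkyne is the same molecule in both members: C7 bears an ethyl group, C2 a methyl group, and C7-C2 is a triple bond.

Two bonds form in both reactions, N6-C7 and N9-C2, and no bond breaks. N6-N8 drops to a single bond, and C7-C2 is a double bond in the product. Each product holds a five-membered ring of N6, N8, N9, C2 and C7, with no formal charge on any ring atom. Methyl groups stay on N6, N8 and C2, the ethyl group stays on C7, and the acyl group of each member stays on N9.

The zero of both barriers is the separated molecules; every barrier below is an electronic energy at B3LYP-D3(BJ)/def2-SVP; two barriers that lie 1.0 kcal/mol or less apart count as too close to call; each structure is the one optimised in the gas phase, with the solvent model added by a single-point calculation.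

In the gas phase, the trifluoroacetyl member has a barrier of 6.6 kcal/mol and the acetyl member one of 6.4 kcal/mol: 0.2 kcal/mol apart, and so too close to call.

The trifluoroacetyl member's barrier stands at 12.4 kcal/mol and the acetyl member's at 10.4 kcal/mol in a conductor-like polarizable continuum model of acetonitrile: the acetyl member has the lower barrier, by 2.0 kcal/mol.

The trifluoroacetyl member's barrier moves by +5.8 kcal/mol from the gas phase to the conductor-like model of acetonitrile, the acetyl member's by +4.0 kcal/mol; the acetyl member's barrier less the trifluoroacetyl member's makes a gap of -0.2 kcal/mol before the change and of -2.0 kcal/mol after, a move of 1.8 kcal/mol.

With 354 pairs of 297 reactions of this class counted, the same change of medium moves a barrier by 3.7 kcal/mol in the median and a pair's gap by 1.1 kcal/mol, sizes without sign; eight of ten gaps move by 2.1 kcal/mol or less; of the 213 pairs whose gap is called in the gas phase, the order in the conductor-like model of acetonitrile is the same in 173, the reverse in 2 and too close to call in 38; the class's count takes in this pair too.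

Should a further pair of this class come up, the gap in the conductor-like model of acetonitrile is estimated as the gap in the gas phase, plus or minus 2.1 kcal/mol in eight cases of ten; against a gap's 1.1 kcal/mol, a barrier's own median move is 3.7 kcal/mol: twice as much or more; what is counted is what the change of medium does to a pair's gap, not the error of the continuum model.

With 1.8 kcal/mol, the move of this pair's gap lies within the allowance of 2.1 kcal/mol; in the gas phase the two are too close to call; in the conductor-like model of acetonitrile the acetyl member has the lower barrier.

How often such an estimate holds was counted on some computed cases of the class; for further cases it may hold less often.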